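In `C[Se@:7](=[O:2])[C:5]1(c2ccco2)CC[CH2:3]1>>C[Se:7][OH:2].c1coc([C:5]2=[CH:3]CC2)c1`, H3-O2 has to form, while H3-C3 and C5-Se7 have to break.

Which atoms carry these bonds? Se7 bears a methyl group, the doubly bonded O2 and C5. C5 is a carbon of the four-membered ring and also bears the furan ring. C3 is its neighbour in that ring and carries H3. On the product side, O2 holds the former H3 and stays on Se7, and Se7-O2 drops to a single bond. C3-C5 rises to a double bond, and the four-membered ring remains, with the furan ring still on C5.

What is this step called? The step drawn here, read from left to right, is a selenoxide syn elimination.

Which structures are the numbers built on? At the saddle point, the reacting atoms C3, H3, O2, Se7 and C5 form a ring of five atoms. The saddle point and the minima on both sides were optimised at B3LYP-D3(BJ)/def2-SVP, and each other level here is a single point on those geometries. Two questions stay open. What does each other level do to the barrier, and what barrier does each one give?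

Unless something else is named, barriers are counted from the reactant at its lowest located minimum and given in electronic energy, in the gas phase, at B3LYP-D3(BJ)/def2-SVP.

Take the shifts first, beginning with a new functional on the basis set of the geometry's own level: from B3LYP-D3(BJ)/def2-SVP to PBE0-D3(BJ)/def2-SVP//B3LYP-D3(BJ)/def2-SVP the barrier, counted from the reactant at its lowest located minimum, rises by 2.6 kcal/mol; both barriers are in electronic energy in the gas phase. A further functional on that same basis set comes next: from B3LYP-D3(BJ)/def2-SVP to ωB97X-D/def2-SVP//B3LYP-D3(BJ)/def2-SVP the barrier, counted from the reactant at its lowest located minimum, rises by 7.4 kcal/mol; both barriers are in electronic energy in the gas phase. That functional then moves to a second basis set: from B3LYP-D3(BJ)/def2-SVP to ωB97X-D/def2-TZVP//B3LYP-D3(BJ)/def2-SVP the barrier, counted from the reactant at its lowest located minimum, rises by 10.2 kcal/mol; both barriers are in electronic energy in the gas phase. On this second basis set stands one more functional: from B3LYP-D3(BJ)/def2-SVP to ωB97M-V/def2-TZVP//B3LYP-D3(BJ)/def2-SVP the barrier, counted from the reactant at its lowest located minimum, rises by 11.0 kcal/mol; both barriers are in electronic energy in the gas phase. The last level has a functional and a basis set of its own: from B3LYP-D3(BJ)/def2-SVP to M06-2X/6-31G(d)//B3LYP-D3(BJ)/def2-SVP the barrier, counted from the reactant at its lowest located minimum, rises by 8.6 kcal/mol; both barriers are in electronic energy in the gas phase.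

What are the barriers themselves? The saddle point starts from a barrier of 16.7 kcal/mol above the reactant at its lowest located minimum, in electronic energy at B3LYP-D3(BJ)/def2-SVP in the gas phase. Next stands a barrier of 19.3 kcal/mol above the reactant at its lowest located minimum, in electronic energy at PBE0-D3(BJ)/def2-SVP//B3LYP-D3(BJ)/def2-SVP in the gas phase. Then comes a barrier of 24.1 kcal/mol above the reactant at its lowest located minimum, in electronic energy at ωB97X-D/def2-SVP//B3LYP-D3(BJ)/def2-SVP in the gas phase. The following entry is a barrier of 26.9 kcal/mol above the reactant at its lowest located minimum, in electronic energy at ωB97X-D/def2-TZVP//B3LYP-D3(BJ)/def2-SVP in the gas phase. Beside it stands a barrier of 27.7 kcal/mol above the reactant at its lowest located minimum, in electronic energy at ωB97M-V/def2-TZVP//B3LYP-D3(BJ)/def2-SVP in the gas phase. The last entry is a barrier of 25.3 kcal/mol above the reactant at its lowest located minimum, in electronic energy at M06-2X/6-31G(d)//B3LYP-D3(BJ)/def2-SVP in the gas phase.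

And how do the two sides of the step stand to each other, level by level? The first entry is a reaction energy that comes to 5.2 kcal/mol between the separate, relaxed molecules of the two sides, in electronic energy at B3LYP-D3(BJ)/def2-SVP in the gas phase. Next stands a reaction energy that comes to 8.3 kcal/mol between the separate, relaxed molecules of the two sides, in electronic energy at PBE0-D3(BJ)/def2-SVP//B3LYP-D3(BJ)/def2-SVP in the gas phase. Then comes a reaction energy that comes to 5.2 kcal/mol between the separate, relaxed molecules of the two sides, in electronic energy at ωB97X-D/def2-SVP//B3LYP-D3(BJ)/def2-SVP in the gas phase. The following entry is a reaction energy that comes to 6.1 kcal/mol between the separate, relaxed molecules of the two sides, in electronic energy at ωB97X-D/def2-TZVP//B3LYP-D3(BJ)/def2-SVP in the gas phase. Beside it stands a reaction energy that comes to 5.7 kcal/mol between the separate, relaxed molecules of the two sides, in electronic energy at ωB97M-V/def2-TZVP//B3LYP-D3(BJ)/def2-SVP in the gas phase. The last entry is a reaction energy that comes to 4.7 kcal/mol between the separate, relaxed molecules of the two sides, in electronic energy at M06-2X/6-31G(d)//B3LYP-D3(BJ)/def2-SVP in the gas phase.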